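Here is the compound: `c1ccn2c(c1)[n:5][c:6](-[c:4]1[c:1]([Br:9])ccc[cH:2]1)[c:3]2[NH:8]C1CCCCC1`. Start at the far end, at the six-membered ring on the left of the drawing. Walk round it to its nitrogen, which it shares with a fused five-membered ring; together these rings make the aromatic core. The atoms of the five-membered ring that concern us are N5, C6 and C3. A cyclohexyl ring hangs from N8, out on C3. From C6, the single bond C4-C6 runs out to a benzene ring, and this bond is the moving part. On the benzene ring, C1 and C2 flank C4. The motion is a turn about the bond that joins two aromatic rings, through the flat form. Next to the axis, C2 bears a hydrogen, C1 bears a bromine, N5 is bare and C3 bears a nitrogen substituent. The neural network potential OrbMol v2 provided both geometries and energies.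

The drawing leaves several things open. How far does the benzene ring sit out of the plane of the core at rest? When it swings through, which neighbours meet, and how tight is the contact? Does the bond at the axis stretch on the way? And what does the trip cost?

Take the turn first. The twist of one ring against the other is about 55° in the first minimum, 7° in the transition structure and about 60° in the second minimum. The dihedral angle C1-C4-C6-C3 is -173° at the saddle. Now the meeting of the neighbours. Going through the plane brings C1 past N5 and C2 past C3. On the edge where C1 faces N5, the closest contact at the transition state is Br9···N5 at 2.99 Å. Where C2 passes C3, the nearest approach is H2···N8 at 2.22 Å. The frame around the axis comes next. The angle C4-C6-C3 reads 128° at the transition state, against 126° in the first minimum and 125° in the second minimum. C4-C6 moves from 1.47 Å in the first minimum to 1.48 Å in the transition state and to 1.48 Å in the second minimum. The potential was built to copy ωB97M-V in def2-TZVPD.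

Now to the energies. Energies are gas-phase electronic energy, measured from the starting form. The passage from the first minimum meets a 6.3 kcal/mol barrier. The path was followed from a single initial conformer. The end minus the start is 0.9 kcal/mol, too little to call one the lower. Only this passage was computed, not the one that brings C1 past C3.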